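In `C[CH:5]=[N+:6]=[N-:1].NC(=O)[CH:4]=[CH2:2]>>C[C@H:5]1[N:6]=[N:1][CH2:2][C@@H:4]1C(N)=O`, a methyl group sits on C5 and an amide group on C4. As drawn, from left to right, this step is a 1,3-dipolar cycloaddition of a diazo compound to an alkene. The left side holds two molecules. Diazoethane, `C[CH:5]=[N+:6]=[N-:1]`, is neutral overall: C5 bears one hydrogen and is doubly bonded to N6, which has the formal positive charge, and N6 is doubly bonded to the terminal N1, which has the formal negative charge. Acrylamide, `NC(=O)[CH:4]=[CH2:2]`, has one hydrogen on C4, whose double bond runs to the methylene end C2. The right side holds one molecule, `C[C@H:5]1[N:6]=[N:1][CH2:2][C@@H:4]1C(N)=O`, a five-membered ring of C5, N6, N1, C2 and C4 with no formal charges, in which N6-N1 is drawn as a double bond. The new bonds are C5-C4 and N1-C2. C5-N6 drops to a single bond, and C4-C2 drops to a single bond. No pair of bonded atoms is parted. C5 and C4 are drawn as stereocentres, each with one hydrogen. The geometries come from B3LYP-D3(BJ)/def2-SVP and stay the same at both levels; all energies are electronic energies in the gas phase; reaction energies are differences between the separate, relaxed molecules of the two sides. For this step the calculation gives a reaction energy of -38.2 kcal/mol at M06-2X/def2-TZVP and of -41.9 kcal/mol at ωB97M-V/def2-TZVP, a shift of -3.7 kcal/mol. Within the class, over 719 counted steps, the shift has its median at -4.3 kcal/mol; -4.9 kcal/mol to -3.6 kcal/mol holds eight of ten; this step is among those counted and lies inside that span. With a further step of this class in hand, take 4.3 kcal/mol off its reaction energy at M06-2X/def2-TZVP to estimate the one at ωB97M-V/def2-TZVP, allowing 0.7 kcal/mol, as far as that span reaches from the median; what the margin covers is the shift's spread among the counted steps, not the error of either level. On this step: -38.2 kcal/mol less 4.3 kcal/mol gives -42.5 kcal/mol; at ωB97M-V/def2-TZVP the calculation gives -41.9 kcal/mol; the difference, 0.6 kcal/mol, is inside the margin.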